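Start with the drawing: `C[S:9]Cc1ccco1.CC(C)[CH2:1][Br:4]>>CC(C)[CH2:1][S@@+:9](C)Cc1ccco1.[Br-:4]`. S9 carries a methyl group and a methylene that leads on to a furan ring. C1 is a methylene bearing Br4, and its other neighbour is a carbon with two methyl groups. So the branch sits one atom away from the reacting carbon. Two bonds change in this step: S9-C1 forms and C1-Br4 breaks. On the right, S9 holds three carbons and a formal positive charge, and Br4 stands alone as bromide. As drawn, from left to right, this step is a bimolecular alkylation of a sulfide by an alkyl halide to a sulfonium salt.

Before any numbers, here is what a forecaster would say from these structures alone. The forecaster reasoned that the branch next to C1 would hinder the approach of sulfur from the back side. It reasoned that the methylene should keep the furan ring from conjugating with the sulfur lone pairs. The forecaster judged that the sulfide should be a moderately good nucleophile and that bromide should be a good leaving group. The forecaster expected an ordinary barrier for a sulfide and a primary bromide, pushed up by the branch. For the energy of the step, the forecaster argued that the new carbon-sulfur bond and solvent stabilization of the separated ions should make up for the lost carbon-bromine bond. The forecaster concluded that the step should be mildly downhill.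

Now the energies. Convention for these notes: the level is ωB97M-V/def2-TZVP//B3LYP-D3(BJ)/ma-def2-SVP (with p functions on hydrogen) in a conductor-like polarizable continuum model of acetonitrile and the energies are given in electronic energy, unless something else is named; a barrier is counted from the separated molecules; the geometries were optimised in that medium too. The calculation arrives at a barrier of 18.9 kcal/mol in electronic energy above the separated molecules at ωB97M-V/def2-TZVP//B3LYP-D3(BJ)/ma-def2-SVP (with p functions on hydrogen) in a conductor-like polarizable continuum model of acetonitrile. The blind forecast of 25.0 kcal/mol for the barrier in electronic energy above the separated molecules at ωB97M-V/def2-TZVP//B3LYP-D3(BJ)/ma-def2-SVP (with p functions on hydrogen) in a conductor-like polarizable continuum model of acetonitrile lies 6.1 kcal/mol over the calculated value.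

Note to self: the saddle point stays the same through the next few numbers, and the bookkeeping is what changes. Zero-point vibration comes in for a barrier of 18.9 kcal/mol in electronic energy with zero-point energy above the separated molecules at ωB97M-V/def2-TZVP//B3LYP-D3(BJ)/ma-def2-SVP (with p functions on hydrogen) in a conductor-like polarizable continuum model of acetonitrile. The next quantity is the heat taken up at constant pressure on the way to the saddle point, with vibrations and thermal motion included. That quantity appears as a barrier of 19.3 kcal/mol in enthalpy above the separated molecules at ωB97M-V/def2-TZVP//B3LYP-D3(BJ)/ma-def2-SVP (with p functions on hydrogen) in a conductor-like polarizable continuum model of acetonitrile. Going on to free energy brings a barrier of 29.6 kcal/mol in free energy (harmonic, 1 atm) above the separated molecules at ωB97M-V/def2-TZVP//B3LYP-D3(BJ)/ma-def2-SVP (with p functions on hydrogen) in a conductor-like polarizable continuum model of acetonitrile. The treatment of the low modes brings a barrier of 31.6 kcal/mol in free energy (low modes after Grimme, 1 atm) above the separated molecules at ωB97M-V/def2-TZVP//B3LYP-D3(BJ)/ma-def2-SVP (with p functions on hydrogen) in a conductor-like polarizable continuum model of acetonitrile. Switching the standard state brings a barrier of 27.7 kcal/mol in free energy (harmonic, 1 M) above the separated molecules at ωB97M-V/def2-TZVP//B3LYP-D3(BJ)/ma-def2-SVP (with p functions on hydrogen) in a conductor-like polarizable continuum model of acetonitrile and a barrier of 29.7 kcal/mol in free energy (low modes after Grimme, 1 M) above the separated molecules at ωB97M-V/def2-TZVP//B3LYP-D3(BJ)/ma-def2-SVP (with p functions on hydrogen) in a conductor-like polarizable continuum model of acetonitrile.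

Next question: how high is the barrier with other functionals on the same structures? Turning to the level of theory, the barrier in electronic energy above the separated molecules in a conductor-like polarizable continuum model of acetonitrile, always with the saddle point and the minima on both sides as optimised at B3LYP-D3(BJ)/ma-def2-SVP (with p functions on hydrogen), comes to 12.0 kcal/mol at B3LYP-D3(BJ)/ma-def2-SVP (with p functions on hydrogen), 12.8 kcal/mol at B3LYP-D3(BJ)/def2-TZVP, 19.9 kcal/mol at M06-2X/def2-TZVP, 16.5 kcal/mol at PBE0-D3(BJ)/def2-TZVP and 18.9 kcal/mol at ωB97M-V/def2-TZVP.

The medium is the last thing to vary. Going from the gas phase to a conductor-like polarizable continuum model of acetonitrile at B3LYP-D3(BJ)/ma-def2-SVP (with p functions on hydrogen), both on the geometries optimised in a conductor-like polarizable continuum model of acetonitrile, in electronic energy, lowers the barrier, counted from the separated molecules, by 7.3 kcal/mol. For a second continuum, going from the gas phase to a conductor-like polarizable continuum model of dichloromethane at B3LYP-D3(BJ)/ma-def2-SVP (with p functions on hydrogen), both on the geometries optimised in a conductor-like polarizable continuum model of acetonitrile, in electronic energy, lowers the barrier, counted from the separated molecules, by 6.5 kcal/mol. For a third, going from the gas phase to a conductor-like polarizable continuum model of water at B3LYP-D3(BJ)/ma-def2-SVP (with p functions on hydrogen), both on the geometries optimised in a conductor-like polarizable continuum model of acetonitrile, in electronic energy, lowers the barrier, counted from the separated molecules, by 7.5 kcal/mol.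

Where does the step lead? The path has a reaction energy of -4.7 kcal/mol in electronic energy between the minima at the two ends of the path at ωB97M-V/def2-TZVP//B3LYP-D3(BJ)/ma-def2-SVP (with p functions on hydrogen) in a conductor-like polarizable continuum model of acetonitrile. The geometry's own level has a reaction energy of -6.0 kcal/mol in electronic energy between the minima at the two ends of the path at B3LYP-D3(BJ)/ma-def2-SVP (with p functions on hydrogen) in a conductor-like polarizable continuum model of acetonitrile. The free molecules show a reaction energy of -6.6 kcal/mol in electronic energy between the separate, relaxed molecules of the two sides at ωB97M-V/def2-TZVP//B3LYP-D3(BJ)/ma-def2-SVP (with p functions on hydrogen) in a conductor-like polarizable continuum model of acetonitrile. The blind forecast of -5.0 kcal/mol for the reaction energy in electronic energy between the separate, relaxed molecules of the two sides at ωB97M-V/def2-TZVP//B3LYP-D3(BJ)/ma-def2-SVP (with p functions on hydrogen) in a conductor-like polarizable continuum model of acetonitrile lies 1.6 kcal/mol over the calculated value and counts as a hit.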